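`c1cc(-c2ccncc2)[c:2]([N:5]=[N+:8]=[N-:1])[n:9]c1`

The one new bond to make is N9-N1, and nothing has to break, as the drawn step shows: `c1cc(-c2ccncc2)[c:2]([N:5]=[N+:8]=[N-:1])[n:9]c1>>c1cc(-c2ccncc2)[c:2]2[n:5][n:8][n:1][n:9]2c1`. As drawn, from left to right, this step is an azide-tetrazole ring closure. On the left stands a single molecule, a pyridine ring with its ring nitrogen N9 bonded to C2. C2 carries the azide group, a chain of three nitrogens attached through N5, with N8 as the middle atom and N1 as the free end. The azide is drawn with a plus charge on N8 and a minus charge on N1. The ring carbon next to C2, on the side away from N9, carries a second pyridine ring, joined through the carbon opposite that ring's nitrogen. On the right stands a single molecule too, an isomer of the one on the left, drawn with no formal charges. N1 is now bonded to N9, and this closes a five-membered ring of C2, N5, N8, N1 and N9: one carbon and four nitrogens. That ring shares the C2-N9 bond with the six-membered ring. N9 has three ring bonds and stands in both rings. C2-N5, a single bond in the azide, gains double-bond character as part of the new ring. N8-N1, drawn as a double bond at the end of the azide, is a ring bond on the right. By reaction energy is meant the difference between the reactant and the product, each at its lowest located minimum; both levels are run on one set of geometries, from B3LYP-D3(BJ)/def2-SVP; the energies are electronic, in the gas phase. At B3LYP/def2-SVP this step's reaction energy is -0.3 kcal/mol; at B3LYP-D3(BJ)/def2-SVP it is -0.9 kcal/mol; that is a shift of -0.6 kcal/mol. Over 401 counted steps of this class, the median shift is -0.8 kcal/mol and eight of ten fall between -1.2 kcal/mol and -0.3 kcal/mol; among those counted, this step lies inside that span. For a further step in this class, the estimate of the reaction energy at B3LYP-D3(BJ)/def2-SVP is the value at B3LYP/def2-SVP less 0.8 kcal/mol, allowing 0.5 kcal/mol (how far that span reaches from its median); what the margin covers is the shift's spread among the counted steps, not the error of either level. For this step the rule yields -0.3 kcal/mol less 0.8 kcal/mol, that is -1.1 kcal/mol, against -0.9 kcal/mol at B3LYP-D3(BJ)/def2-SVP, a gap of 0.2 kcal/mol, inside the margin.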